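`C=CC[N+:7](=[CH2:9])[O-:1].CN(C)[C:8]#[C:2]C`

The bonds we have to make are C9-C2 and O1-C8, and none is drawn as broken outright: the whole step goes on the board as `C=CC[N+:7](=[CH2:9])[O-:1].CN(C)[C:8]#[C:2]C>>C=CC[N:7]1[CH2:9][C:2](C)=[C:8](N(C)C)[O:1]1`. C9-N7 is drawn double on the left and single on the right. C2-C8 is drawn triple on the left and double on the right. N7-O1 is drawn single on both sides, with a formal plus on N7 and a formal minus on O1 at the left, and neither charge at the right.

As drawn, from left to right, this step is a 1,3-dipolar cycloaddition of a nitrone to an alkyne.

Let us take the partners one at a time. In `C=CC[N+:7](=[CH2:9])[O-:1]` the carbon C9 is a methylene end, joined only to N7, and N7 also carries O1 and the allyl group. That allyl group keeps its own carbon-carbon double bond on both sides of the arrow, and we leave it alone. In `C[C:2]#[C:8]N(C)C` the two alkyne carbons differ: C8 carries the dimethylamino group and C2 carries the methyl group. Reading the labels across the arrow, C9 is tied to the carbon with the methyl group, and O1 is tied to the carbon with the dimethylamino group. The drawing on the right, `C=CC[N:7]1[CH2:9][C:2](C)=[C:8](N(C)C)[O:1]1`, holds a ring of five atoms. Walking round that ring we meet N7, C9, C2, C8 and O1 in turn.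

Two things stay open on this board: how the path runs between these drawings, and what it costs. We fix our terms now. For every height we write up, unless something else is named, an energy here is an electronic energy at B3LYP-D3(BJ)/def2-SVP in the gas phase, and a barrier is counted from the complex of the two partners. For the bonds, the charges are IAO charges and the bond orders are of Wiberg's kind, in the IAO basis.

Where does the transition state lie? The transition state comes at 31% of the stretch of the path in which the bonds change. Let us put our eye on C9 and O1 at that place: once 31% of the stretch of the path in which the bonds change lies behind, the electronic energy at B3LYP-D3(BJ)/def2-SVP in the gas phase has come to 15.9 kcal/mol above the complex of the two partners; C9-C2 measures 2.05 Å (bond order 0.41), O1-C8 measures 2.51 Å (0.19).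

How high is the climb? The calculation gives a barrier of 15.9 kcal/mol in electronic energy above the complex of the two partners at B3LYP-D3(BJ)/def2-SVP in the gas phase. Beside it we write a barrier of 18.2 kcal/mol in electronic energy above the complex of the two partners at ωB97M-V/def2-TZVP//B3LYP-D3(BJ)/def2-SVP in the gas phase.

How far have the two new bonds come at that saddle point? Early or late is judged here by the bond orders: on average the two forming bonds have come 30% of their way at the transition state (early under 40%, late over 60%), which makes it early; the place on the way, in per cent of the stretch, is a second measure.

Do C9-C2 and O1-C8 change together, or one after the other? Along the path C9-C2 changes before O1-C8.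

Next we keep our eye on O1 and C8: once 97% of the stretch of the path in which the bonds change lies behind, the electronic energy at B3LYP-D3(BJ)/def2-SVP in the gas phase has come to 31.2 kcal/mol below the complex of the two partners; C9-C2 measures 1.52 Å (bond order 0.98), O1-C8 measures 1.51 Å (0.89). The path goes on beyond the point at 97% of that stretch: the energy there is still 11.3 kcal/mol above the minimum at the product end of the path. The step comes out with a reaction energy of -42.5 kcal/mol in electronic energy between the minima at the two ends of the path at B3LYP-D3(BJ)/def2-SVP in the gas phase.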